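`C[CH:3]=[O:2].C[CH:1](C)[C:9](=O)[NH2:5]`

A methyl group and a hydrogen sit on the aldehyde carbon C3, which is doubly bonded to O2. On C1 of the amide sit two methyl groups, one hydrogen and the carbonyl carbon C9, and C9 bears a doubly bonded oxygen and the nitrogen N5, which carries H5 and one further hydrogen: `C[CH:3]=[O:2].C[CH:1](C)[C:9](=O)[NH2:5]>>C[CH:3]([OH:2])[CH:1](C)C.O=[C:9]=[NH:5]`.

The steps classed with this one are steps that start from two molecules, taken from a public data set and computed anew; they share one pattern of bonds with it: a carbon-carbon bond forms, a hydrogen-oxygen bond forms, a carbon-carbon bond breaks, a hydrogen-nitrogen bond breaks, a carbon-nitrogen single bond becomes a double bond and a carbon-oxygen double bond becomes a single bond. In the steps of one class the same bonds change and the same ones share an atom; the members have at most 10 non-hydrogen atoms.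

Which bonds change between the two molecules? C3-C1 forms, joining the aldehyde carbon to the central carbon of the isopropyl group. C1-C9 breaks, which cuts the amide carbon away from that isopropyl group. H5-N5 breaks and O2-H5 forms, taking H5 from nitrogen to oxygen. C3-O2 drops to a single bond, and N5-C9 rises to a double bond.

What shape do the reacting atoms take? At the saddle point they form a ring of six atoms.

What is new in the products? One product is a secondary alcohol: C3 now bears the hydroxyl oxygen O2 and the isopropyl carbon C1. The other is isocyanic acid, whose carbon C9 is doubly bonded to both N5 and its oxygen.

Geometries from B3LYP-D3(BJ)/def2-SVP; on them electronic energies in the gas phase, barriers from the separated molecules.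

+8.0 kcal/mol: by so much this step's barrier moves from B3LYP-D3(BJ)/def2-SVP, 68.0 kcal/mol, to ωB97M-V/def2-TZVP, 76.0 kcal/mol. In its class, 98 steps computed alike, the same change comes to +10.1 kcal/mol in the median and to between +8.2 kcal/mol and +12.1 kcal/mol in eight of ten: this step lies under the lower end of that span. What carries over to a next step computed alike is the barrier at B3LYP-D3(BJ)/def2-SVP plus the class's median, with an allowance of 2.0 kcal/mol, as an estimate of the barrier at ωB97M-V/def2-TZVP: it held in eight of ten or more of these steps. 8.0 kcal/mol is this step's miss with nothing added, 2.1 kcal/mol its miss with the median added (68.0 kcal/mol gives 78.1 kcal/mol, against 76.0 kcal/mol at ωB97M-V/def2-TZVP); the second is outside the allowance. The 98 steps counted include this step.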